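`COC(=O)[C:6](/[CH:9]=[N:1]/c1ccccc1OC)=[N+:8]=[N-:3]`

A: Look at C6 first. It carries the ester group and the diazo group, whose nitrogens are N8 and then N3 at the end. Next to C6 stands C9, which bears one hydrogen and is double-bonded to the imine nitrogen N1. On N1 sits an aryl ring with a methoxy group in the ortho position. The step as drawn is `COC(=O)[C:6](/[CH:9]=[N:1]/c1ccccc1OC)=[N+:8]=[N-:3]>>COC(=O)[c:6]1[cH:9][n:1](-c2ccccc2OC)[n:3][n:8]1`.

B: Which bond does the drawing make?

A: One bond forms, N1-N3, between the two ends of that chain.

A: The step drawn here, read from left to right, is a ring closure of an alpha-diazoimine to a 1,2,3-triazole.

B: Before any calculation, what would one expect from the structures?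

A: The forecaster reasoned that the chain could close on itself with a small change of geometry. It expected the ester group on C6 to make the open form somewhat more comfortable and slightly harder to reorganise. It also expected that group to help the developing ring. The forecaster thought that the aryl group should make N1 a slightly weaker partner for N3.

B: And the energy of the whole step?

A: The forecaster reasoned that a diazo group high in energy is consumed and that a new ring is created. It expected that gain to outweigh the lost conjugation between the diazo unit and the ester.

B: Then let us fix the count.

A: Here barriers are counted from the reactant at its lowest located minimum; unless something else is named they are given in electronic energy, in the gas phase, at ωB97M-V/def2-TZVP//B3LYP-D3(BJ)/def2-SVP. For this closure the calculation arrives at a 7.9 kcal/mol barrier in electronic energy above the reactant at its lowest located minimum at ωB97M-V/def2-TZVP//B3LYP-D3(BJ)/def2-SVP in the gas phase. The blind forecast of 14.0 kcal/mol for the barrier in electronic energy above the reactant at its lowest located minimum at ωB97M-V/def2-TZVP//B3LYP-D3(BJ)/def2-SVP in the gas phase was 6.1 kcal/mol too high.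

B: And from the minimum at the end of the path?

A: That count comes to a 7.9 kcal/mol barrier in electronic energy above the minimum at the reactant end of the path at ωB97M-V/def2-TZVP//B3LYP-D3(BJ)/def2-SVP in the gas phase.

B: What do other levels give on the same geometries?

A: On the geometries optimised at B3LYP-D3(BJ)/def2-SVP, the saddle point's and those of the minima on both sides, the barrier in electronic energy above the reactant at its lowest located minimum in the gas phase comes to 5.5 kcal/mol at B3LYP-D3(BJ)/def2-SVP, 8.6 kcal/mol at M06-2X/6-31G(d), 5.9 kcal/mol at PBE0-D3(BJ)/def2-SVP, 7.1 kcal/mol at ωB97X-D/def2-SVP and 7.9 kcal/mol at ωB97M-V/def2-TZVP.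

B: Each one against the geometry's own level?

A: In electronic energy in the gas phase, the change from B3LYP-D3(BJ)/def2-SVP to M06-2X/6-31G(d)//B3LYP-D3(BJ)/def2-SVP raises the barrier, counted from the reactant at its lowest located minimum, by 3.1 kcal/mol. Next, in electronic energy in the gas phase, the change from B3LYP-D3(BJ)/def2-SVP to PBE0-D3(BJ)/def2-SVP//B3LYP-D3(BJ)/def2-SVP moves the barrier, counted from the reactant at its lowest located minimum, by 0.4 kcal/mol, which counts as about the same. Then, in electronic energy in the gas phase, the change from B3LYP-D3(BJ)/def2-SVP to ωB97X-D/def2-SVP//B3LYP-D3(BJ)/def2-SVP raises the barrier, counted from the reactant at its lowest located minimum, by 1.6 kcal/mol.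

B: What does a continuum around the molecule do?

A: Going from the gas phase to a conductor-like polarizable continuum model of toluene at B3LYP-D3(BJ)/def2-SVP, in electronic energy, moves the barrier, counted from the reactant at its lowest located minimum, by 0.2 kcal/mol, which counts as about the same. Likewise, going from the gas phase to the SMD (solvation model based on density) continuum model of toluene at B3LYP-D3(BJ)/def2-SVP, in electronic energy, moves the barrier, counted from the reactant at its lowest located minimum, by 0.4 kcal/mol, which counts as about the same.

B: And the polar medium?

A: Going from the gas phase to a conductor-like polarizable continuum model of acetonitrile at B3LYP-D3(BJ)/def2-SVP, in electronic energy, moves the barrier, counted from the reactant at its lowest located minimum, by 0.3 kcal/mol, which counts as about the same. Similarly, going from the gas phase to the SMD (solvation model based on density) continuum model of acetonitrile at B3LYP-D3(BJ)/def2-SVP, in electronic energy, moves the barrier, counted from the reactant at its lowest located minimum, by 0.1 kcal/mol, which counts as about the same.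

B: Where does the step lead?

A: The path ends at a reaction energy of -20.3 kcal/mol in electronic energy between the minima at the two ends of the path at ωB97M-V/def2-TZVP//B3LYP-D3(BJ)/def2-SVP in the gas phase. The separate molecules show a reaction energy of -20.3 kcal/mol in electronic energy between the separate, relaxed molecules of the two sides at ωB97M-V/def2-TZVP//B3LYP-D3(BJ)/def2-SVP in the gas phase. The geometry's own level has a reaction energy of -14.6 kcal/mol in electronic energy between the minima at the two ends of the path at B3LYP-D3(BJ)/def2-SVP in the gas phase. The blind forecast of -22.0 kcal/mol for the reaction energy in electronic energy between the separate, relaxed molecules of the two sides at ωB97M-V/def2-TZVP//B3LYP-D3(BJ)/def2-SVP in the gas phase was 1.7 kcal/mol too low, which counts as a hit.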